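Bond to make in `COc1ccc(/[N:8]=[C:1](\C)[N-:2][N+:9]#[C:5]C)cc1>>COc1ccc(-[n:8]2[c:5](C)[n:9][n:2][c:1]2C)cc1`: C5-N8, and nothing breaks outright. The other three changes are changes of bond order. N2-C1 is a single bond on the left and rises to a double bond. C1-N8 starts as a double bond and drops to a single bond. C5-N9 starts as a triple bond and drops to a double bond.

Note to self: read the left side as an open chain. N8 carries the para-methoxyphenyl group and is double-bonded to C1. C1 carries a methyl group and is joined to N2, N2 is joined to N9, and N9 is triple-bonded to C5, which carries the other methyl group. Formal charges: minus on N2, plus on N9. So the chain has two ends, N8 and C5, and those are the atoms that meet. Every ring atom is already in the chain, so nothing comes in from outside and nothing leaves: one molecule on each side.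

Check the right side. The product has a five-membered ring of three nitrogens and two carbons, with a methyl group on each ring carbon, and it carries no formal charge. Within that ring, N8 stands between C1 and C5, and N2 and N9 are neighbours on the opposite side. Both methyl groups and the methoxy group come through unchanged in the drawing.

How high is the saddle point between the open chain and the ring?

No structure was relaxed in a solvent: each number there rests on single points at the gas-phase geometries and is set against the gas phase; energies are electronic, at B3LYP-D3(BJ)/def2-SVP, the barrier counted from the minimum at the reactant end of the path; 0.5 kcal/mol or less counts as about the same. The calculation finds for this ring closure a barrier of 4.9 kcal/mol in the gas phase. For acetonitrile, the conductor-like model raises the barrier by 0.9 kcal/mol; SMD raises it by 1.0 kcal/mol. For toluene, the conductor-like model raises the barrier by 0.4 kcal/mol; SMD raises it by 0.6 kcal/mol: the first counts as about the same as in the gas phase. Between the two solvents in the conductor-like model the barrier differs by 0.5 kcal/mol, which counts as about the same. The bond from N8 to the aryl ring is the same in both drawings. Charges are IAO charges. The labelled atoms are the chain as drawn, with N8 the aryl-bearing nitrogen, C1 and C5 the two methyl-bearing carbons, and N2 and N9 the two linked nitrogens: C5-N8 forms, N2-C1 rises to a double bond, C1-N8 drops to a single bond, and C5-N9 drops to a double bond. At the transition state the labelled atoms bear about as much charge, signs aside, as at the reactant end of the path. Of every 100 steps computed alike whose labelled atoms bear about as much charge, signs aside, at the transition state, acetonitrile in the conductor-like model lowers the barrier in 46, leaves it about the same in 36 and raises it in 18: this step is one of the 18 with the higher barrier; in SMD acetonitrile raises this step's barrier.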